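Look at this step with me: `O=S(N[C@H](C(N[C@H]([CH:1]=[O:10])CC(C)C)=O)C(C)C)(C)=O.[C:7](=O)([OH:8])[C@@H]1CCC[N:3]1/[CH:6]=[CH:4]\C>>N(S(=O)(=O)C)[C@H](C(N[C@H]([C@H:1]([C@@H:4](/[CH:6]=[N+:3]1\[C@H]([C:7]([O-:8])=O)CCC1)C)[OH:10])CC(C)C)=O)C(C)C`. What struck the forecaster on seeing these structures? The forecaster thought that the acid on the proline ring would act as a built-in general acid. It reasoned that a bare alkoxide next to an iminium would be very costly. It concluded that proton transfer should run nearly in step with formation of the new carbon-carbon bond.

Where should the proton sit, then? The forecaster argued that the short distance between O8 and O10 should place H8 near the middle. It expected H8 to stay slightly closer to O8, because O8 should hold on to it until O10 grows strongly basic.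

And how high should the barrier be? The forecaster assumed that the acid would bind the aldehyde oxygen in the reactants, so much of the organisation would be paid for. It expected the amide-bearing alpha carbon to activate the aldehyde, and the enamine should be a strong nucleophile. Both should lower the barrier. Against that, the forecaster reasoned that contacts with the amide and sulfonamide groups might be lost at the compact transition state. The cis methyl group should cost some energy too, and the charged product should get poor stabilisation. The forecaster concluded that these effects together would fix its figure for the barrier.

Now read the drawing for yourself. C1 is the aldehyde carbon of the substrate, and O10 is its oxygen. C6 and C4 share the double bond of the enamine, and N3 of the five-membered ring sits on C6. H8 sits on O8 of the acid group. On the product side, C1-C4 and O10-H8 are new bonds, and H8-O8 is lost. There C6-C4 turns into a single bond, C1-O10 becomes single, and N3-C6 rises to a double bond.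

Now for the calculation. The change drawn is an addition of a proline enamine to an aldehyde. OrbMol v2 (a neural network potential) supplied both geometries and energies. Gas-phase electronic energy is meant, counted from the complex of the two partners, if nothing else is said.

How high is the step? The climb comes out as a barrier of 14.7 kcal/mol. The blind forecast of 14.0 kcal/mol for the barrier was 0.7 kcal/mol too low. The energy balance of the step is a reaction energy of 0.4 kcal/mol, between the path's two minima. The path started from a single starting conformer.

What about the bonds? The Wiberg bond orders are those of GFN2-xTB. The new carbon-carbon bond comes with C1-C4 measuring 2.04 Å at the saddle point and a bond order of 0.39 for C1-C4. The enamine part shows a bond order of 1.38 for C6-C4 and a bond order of 1.38 for N3-C6. The aldehyde oxygen and the acid group show a bond order of 1.47 for C1-O10 and a bond order of 1.23 for O8-C7. In the product, you find a C1-C4 length of 1.57 Å at the product end of the path.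

And the proton? On the acid side you have H8-O8 at 0.98 Å at the reactant end of the path and H8-O8 at 1.02 Å at the saddle point. The forecast of 1.18 Å for H8-O8 ended up 0.16 Å too long. The two bonds to H8 carry a bond order of 0.70 for H8-O8 and a bond order of 0.14 for O10-H8. Toward the aldehyde oxygen you find O10-H8 at 1.52 Å at the transition state and O10-H8 at 1.01 Å in the path's last minimum. The blind forecast of 1.26 Å for O10-H8 in the transition state proved 0.26 Å too short. The potential approximates ωB97M-V/def2-TZVPD. The energy of the saddle point was lowered by three tenths of a kcal/mol, a shift fitted to DFT on similar steps.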